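`C[Si:2](C)(C)[N:7]1CC[C:8]1=[O:6]>>C[Si:2](C)(C)[O:6][C:8]1=[N:7]CC1`

`CC(=O)[C@@H]1C[N:7]([Si:2](C)(C)C)[C:8]1=[O:6]>>CC(=O)[C@@H]1C[N:7]=[C:8]1[O:6][Si:2](C)(C)C`

Taken from left to right as drawn, the one reaction is a 1,3-shift of a silyl group from nitrogen to oxygen and so is the other.

Both reactions keep a four-membered ring made of N7, C8 and two other carbons, and both carry a trimethylsilyl group whose silicon is Si2. On the left-hand side of the hydrogen member and of the acetyl member, Si2 is bonded to the ring nitrogen N7, and C8 bears O6 as a carbonyl oxygen outside the ring. On the right-hand side of each, Si2 is bonded to O6, and O6 links the silyl group to C8. The Si2-O6 bond is new on the right-hand side, and the Si2-N7 bond is gone. N7-C8 rises to a double bond, and C8-O6 drops to a single bond. The one group that is changed stands on the ring carbon bonded to C8. In the hydrogen member this carbon is a methylene carbon, and the group is a hydrogen atom. In the acetyl member the same ring carbon bears an acetyl group in its place, on the left-hand side and on the right-hand side. The acetyl group therefore sits on a ring atom next to C8, one of the atoms whose bonds change.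

Which member has the lower, that is the more negative, reaction energy is said only for differences above 1.0 kcal/mol; both reaction energies are defined alike: the difference between the reactant and the product, each at its lowest located minimum, with the left-hand side subtracted; in the solvent model no structure is relaxed again: reactants and products stand as optimised in the gas phase; the four reaction energies are electronic energies, computed at B3LYP-D3(BJ)/def2-SVP.

In the gas phase the reaction energy of the hydrogen member is 12.4 kcal/mol and that of the acetyl member 14.5 kcal/mol; the difference comes to 2.1 kcal/mol, and the lower value belongs to the hydrogen member.

The hydrogen member's reaction energy in a conductor-like polarizable continuum model of acetonitrile amounts to 13.7 kcal/mol, the acetyl member's to 14.8 kcal/mol, so that the hydrogen member lies 1.1 kcal/mol lower.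

The acetyl member's reaction energy less the hydrogen member's equals the energy of an exchange on paper, in which the acetyl member's reaction runs forwards and the hydrogen member's backwards.

The step from the gas phase to the conductor-like model of acetonitrile changes the reaction energy of the hydrogen member by +1.3 kcal/mol and that of the acetyl member by +0.3 kcal/mol; with its sign, the difference is +2.1 kcal/mol before and +1.1 kcal/mol after the change, 1.0 kcal/mol apart.

The count for this class covers 216 pairs built from 160 reactions: the median sizes are 2.0 kcal/mol for the shift of a reaction energy and 0.4 kcal/mol for the change of a difference; in eight pairs out of ten the change stays at 0.6 kcal/mol or less; a lower member is named in the gas phase in 95 pairs; in the conductor-like model of acetonitrile that member stays lower in 68, gives way in none, and the call is too close in 27; this pair was itself counted.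

Looking ahead to the next pair of this class, take the difference as it stands in the gas phase and use that value in the conductor-like model of acetonitrile: eight pairs out of ten stay within 0.6 kcal/mol; the lower member stays the lower in 68 of 95 pairs that can be ranked; the 0.4 kcal/mol of a difference compares with 2.0 kcal/mol for a reaction energy on its own: at least double; the 0.6 kcal/mol reflects how the differences scatter, not how accurate the continuum model is.

Carried over unchanged, this pair's difference would be off by 1.0 kcal/mol, outside the 0.6 kcal/mol allowed; the hydrogen member stays the lower member, in the gas phase and in the conductor-like model of acetonitrile.

How often such an estimate holds was counted on some computed cases of the class; for further cases it may hold less often.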